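Bonds to make and break in `FC(F)(F)[C:8]1=[C:5](c2ccccc2Cl)[C@@H:3]2CC[C@H:4]1[C:6]2=[O:9]>>[O+:9]#[C-:6].FC(F)(F)[C:8]1=[CH:4]CC[CH:3]=[C:5]1c1ccccc1Cl`: C3-C6 and C4-C6 are the two that break, and C3-C5, C8-C4, C6-O9 and C5-C8 change order. The step drawn here, read from left to right, is a cheletropic loss of carbon monoxide from a cyclic ketone to a diene. 

The ketone is a bridged bicycle. C6 is its carbonyl carbon, double-bonded to O9, and it forms a one-atom bridge between C3 and C4. Each of these two bridgehead carbons bears one hydrogen. A second bridge runs through two methylene groups, and a third runs from C3 to C5, across the double bond to C8, and on to C4. Leaving out C6, these last two bridges make a six-membered ring of C3, C5, C8, C4 and the two methylene carbons. C8 bears the trifluoromethyl group. C5 bears a phenyl ring with chlorine on the ring carbon next to the one attached to C5. Every atom pair bonded in the products is already bonded in the ketone, so the drawn change has two breaking bonds and a new arrangement of bond orders.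

C6 and O9 leave as carbon monoxide: C6-O9 rises to a triple bond, drawn with a formal minus charge on C6 and a formal plus charge on O9. The six-membered ring remains as a cyclohexadiene. C3-C5 rises to a double bond, C8-C4 rises to a double bond, and C5-C8 drops to a single bond. C3 and C4 are now ring alkene carbons, each bearing its one hydrogen.

Both barriers are electronic energies in the gas phase, counted from the reactant at its lowest located minimum, on geometries from B3LYP-D3(BJ)/def2-SVP. At B3LYP/def2-SVP this step's barrier is 36.5 kcal/mol, at B3LYP-D3(BJ)/def2-SVP 35.4 kcal/mol: a move by -1.1 kcal/mol. For that change the class's median is -1.1 kcal/mol over 378 steps computed alike; eight of ten lie between -1.8 kcal/mol and -0.6 kcal/mol; this step lies inside that span. A next step of this class computed alike: its barrier at B3LYP/def2-SVP plus the class's median, give or take 0.7 kcal/mol, is what to expect at B3LYP-D3(BJ)/def2-SVP: it held in eight of ten or more of these steps. For this step the sum is 35.4 kcal/mol and the barrier at B3LYP-D3(BJ)/def2-SVP 35.4 kcal/mol: 0.0 kcal/mol apart, within the allowance.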